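How high is the barrier when this acyl group moves from one oxygen to the other, and how much does that number depend on the level of theory?

Start with the two bonds in the reaction as drawn, `CC[C:3](=[O:2])/[CH:9]=[C:1](/C)[O:5][C:7](=O)c1cccc(F)c1>>CC/[C:3]([O:2][C:7](=O)c1cccc(F)c1)=[CH:9]/[C:1](C)=[O:5]`: O2-C7 forms and O5-C7 breaks. The step drawn here, read from left to right, is a 1,5-shift of an acyl group between the two oxygens of an enol ester of a 1,3-dicarbonyl compound.

Now look at what surrounds the acyl carbon C7. On the left it is bonded to O5, and O5 is bonded to C1. That carbon carries a methyl group and a double bond to C9. C9 is joined to C3, which carries an ethyl group and the carbonyl oxygen O2. C7 keeps its own carbonyl oxygen and its benzene ring with one fluorine on both sides of the arrow. On the right C7 is bonded to O2, and C1 has become the carbonyl carbon. Reading along the chain, C3-C9 rises to a double bond and C1-O5 rises to a double bond, while O2-C3 drops to a single bond and C9-C1 drops to a single bond.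

Two questions are open. How high is the saddle point between these two structures? And how far does that number differ from one level to another?

The saddle point and the minima on both sides were optimised at B3LYP-D3(BJ)/def2-SVP, and every other level is a single point on those geometries. The level is B3LYP-D3(BJ)/def2-SVP in the gas phase and the energies are given in electronic energy, unless something else is named; a barrier is counted from the reactant at its lowest located minimum. The step carries a barrier of 15.1 kcal/mol in electronic energy above the reactant at its lowest located minimum at B3LYP-D3(BJ)/def2-SVP in the gas phase. The single points begin with a barrier of 14.6 kcal/mol in electronic energy above the reactant at its lowest located minimum at B3LYP/6-31G(d)//B3LYP-D3(BJ)/def2-SVP in the gas phase. Next comes a barrier of 14.0 kcal/mol in electronic energy above the reactant at its lowest located minimum at PBE0-D3(BJ)/def2-TZVP//B3LYP-D3(BJ)/def2-SVP in the gas phase. Then stands a barrier of 15.9 kcal/mol in electronic energy above the reactant at its lowest located minimum at ωB97M-V/def2-TZVP//B3LYP-D3(BJ)/def2-SVP in the gas phase. The series closes with a barrier of 16.9 kcal/mol in electronic energy above the reactant at its lowest located minimum at ωB97X-D/def2-SVP//B3LYP-D3(BJ)/def2-SVP in the gas phase.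

How far apart do the two ends of the step stand? The calculation finds a 0.5 kcal/mol reaction energy in electronic energy between the separate, relaxed molecules of the two sides at B3LYP-D3(BJ)/def2-SVP in the gas phase. The single points start with a 0.8 kcal/mol reaction energy in electronic energy between the separate, relaxed molecules of the two sides at B3LYP/6-31G(d)//B3LYP-D3(BJ)/def2-SVP in the gas phase. Next comes a 0.5 kcal/mol reaction energy in electronic energy between the separate, relaxed molecules of the two sides at PBE0-D3(BJ)/def2-TZVP//B3LYP-D3(BJ)/def2-SVP in the gas phase. Then stands a 0.4 kcal/mol reaction energy in electronic energy between the separate, relaxed molecules of the two sides at ωB97M-V/def2-TZVP//B3LYP-D3(BJ)/def2-SVP in the gas phase. The series closes with a 0.6 kcal/mol reaction energy in electronic energy between the separate, relaxed molecules of the two sides at ωB97X-D/def2-SVP//B3LYP-D3(BJ)/def2-SVP in the gas phase.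

Now return to the barrier and take the shifts, in the same order of levels. Going from B3LYP-D3(BJ)/def2-SVP to B3LYP/6-31G(d)//B3LYP-D3(BJ)/def2-SVP, in electronic energy in the gas phase, moves the barrier, counted from the reactant at its lowest located minimum, by 0.5 kcal/mol, which counts as about the same. Going from B3LYP-D3(BJ)/def2-SVP to PBE0-D3(BJ)/def2-TZVP//B3LYP-D3(BJ)/def2-SVP, in electronic energy in the gas phase, lowers the barrier, counted from the reactant at its lowest located minimum, by 1.1 kcal/mol. Going from B3LYP-D3(BJ)/def2-SVP to ωB97M-V/def2-TZVP//B3LYP-D3(BJ)/def2-SVP, in electronic energy in the gas phase, moves the barrier, counted from the reactant at its lowest located minimum, by 0.8 kcal/mol, which counts as about the same. Going from B3LYP-D3(BJ)/def2-SVP to ωB97X-D/def2-SVP//B3LYP-D3(BJ)/def2-SVP, in electronic energy in the gas phase, raises the barrier, counted from the reactant at its lowest located minimum, by 1.8 kcal/mol.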